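`C[C:4](/[N:9]=[C:2](\C)N)=[CH:3]/N`

In the open-chain reactant, C2 carries a methyl group and an amino group, C3 carries an amino group and one hydrogen, and C4 carries a methyl group: `C[C:4](/[N:9]=[C:2](\C)N)=[CH:3]/N>>C[C:4]1=[N:9][C:2](C)(N)[CH:3]1N`.

The class of this step gathers steps that start from one molecule, drawn from a public data set and recomputed alike, in each of which, as here, a carbon-carbon bond forms, a carbon-nitrogen single bond becomes a double bond, a carbon-carbon double bond becomes a single bond and a carbon-nitrogen double bond becomes a single bond. Of a structure only the changing bonds, and which of them have an atom in common, decide on membership; 10 non-hydrogen atoms is the largest member's size.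

The reactant is a single neutral molecule whose four reacting atoms lie in a row, C3, C4, N9, C2, joined in turn by a double, a single and a double bond. N9 bears no hydrogen and no group outside that row, and C2 holds two nitrogens, N9 and the amino nitrogen. C2 and C3 are the two ends of the row, and no bond joins them in the reactant. In the step, C2-C3 forms between those ends. C4-C3 drops to a single bond, C4-N9 rises to a double bond, and C2-N9 drops to a single bond. At the saddle point the reacting atoms form a ring of four atoms.

The product is a four-membered ring of three carbons and one nitrogen, with its one double bond between C4 and N9. C2 now bears four single bonds, to N9, C3, its methyl group and its amino group, and C3 is a saturated ring carbon.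

On geometries from B3LYP-D3(BJ)/def2-SVP throughout: electronic energies in the gas phase, with barriers from the minimum at the reactant end of the path. From M06-2X/def2-TZVP to ωB97M-V/def2-TZVP this step's barrier goes from 48.4 kcal/mol to 46.4 kcal/mol: by -2.0 kcal/mol. In its class, 289 steps computed alike, the same change comes to -2.1 kcal/mol in the median and to between -2.8 kcal/mol and -1.5 kcal/mol in eight of ten: this step lies inside that span. For a next step computed alike expect the barrier at ωB97M-V/def2-TZVP within 0.7 kcal/mol of its barrier at M06-2X/def2-TZVP plus the class's median: the sum lay that near in eight of ten or more of the steps counted. Left as it stands, this step's 48.4 kcal/mol at M06-2X/def2-TZVP lies 2.0 kcal/mol from its barrier at ωB97M-V/def2-TZVP; the class's median added gives a sum of 46.3 kcal/mol, 0.1 kcal/mol away: within the allowance. This step belongs to the 289 steps counted.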